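`CC(=O)O/[CH:5]=[CH:4]\[CH:9]=[CH2:6].FC(F)C[CH:1]=[O:3]`

The structures as drawn place an acetoxy group on C5, one end of the diene, while the other end, C6, is a bare methylene. C4 and C9, between them, carry only hydrogen. The partner is an aldehyde: C1 is its carbonyl carbon, O3 its oxygen, and C1 bears a methylene group that leads on to a difluoromethyl group. The reaction is drawn as `CC(=O)O/[CH:5]=[CH:4]\[CH:9]=[CH2:6].FC(F)C[CH:1]=[O:3]>>CC(=O)O[C@H:5]1[CH:4]=[CH:9][CH2:6][O:3][C@H:1]1CC(F)F`. As drawn, from left to right, this step is a hetero-Diels-Alder reaction of a diene with a heterodienophile. C5-C1 and C6-O3 form, so two new bonds close a six-membered ring of C5, C4, C9, C6, O3 and C1. C4-C9 rises to a double bond, C5-C4 drops to a single bond, C9-C6 drops to a single bond and C1-O3 drops to a single bond. In the calculation the reacting atoms of the transition state form a ring of six atoms, and the shape is exo.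

From the structures one would expect a carbonyl partner to be weaker than an alkene, and the barrier should then lie above that of an all-carbon case. The forecaster reasoned that the difluoromethyl group would make the aldehyde carbon more electrophilic and would lower the barrier somewhat. For the energy of the whole step, the forecaster reasoned that two pi bonds would become two single bonds, one of them a strong carbon-oxygen bond. It judged that the strong carbonyl pi bond would make the gain smaller than in an all-carbon case, and it expected a moderately exothermic step.

Unless something else is named, barriers are counted from the separated molecules and given in electronic energy, in the gas phase, at ωB97M-V/def2-TZVP//B3LYP-D3(BJ)/def2-SVP. For this saddle point the calculation gives a barrier of 31.7 kcal/mol at ωB97M-V/def2-TZVP//B3LYP-D3(BJ)/def2-SVP in the gas phase, in electronic energy, above the separated molecules. The blind forecast of 23.0 kcal/mol for the barrier in electronic energy above the separated molecules at ωB97M-V/def2-TZVP//B3LYP-D3(BJ)/def2-SVP in the gas phase proved 8.7 kcal/mol too low.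

The first axis is the kind of energy. Zero-point energy is the vibrational energy that a molecule retains even at absolute zero. With that term counted, the step has a barrier of 34.3 kcal/mol at ωB97M-V/def2-TZVP//B3LYP-D3(BJ)/def2-SVP in the gas phase, in electronic energy with zero-point energy, above the separated molecules. Next comes a barrier of 33.0 kcal/mol at ωB97M-V/def2-TZVP//B3LYP-D3(BJ)/def2-SVP in the gas phase, in enthalpy, above the separated molecules. Free energy brings a barrier of 49.3 kcal/mol at ωB97M-V/def2-TZVP//B3LYP-D3(BJ)/def2-SVP in the gas phase, in free energy (harmonic, 1 atm), above the separated molecules. With Grimme's treatment of the low modes comes a barrier of 49.5 kcal/mol at ωB97M-V/def2-TZVP//B3LYP-D3(BJ)/def2-SVP in the gas phase, in free energy (low modes after Grimme, 1 atm), above the separated molecules. With the standard state changed, the harmonic treatment gives a barrier of 47.4 kcal/mol at ωB97M-V/def2-TZVP//B3LYP-D3(BJ)/def2-SVP in the gas phase, in free energy (harmonic, 1 M), above the separated molecules. The same change under Grimme's treatment leaves a barrier of 47.6 kcal/mol at ωB97M-V/def2-TZVP//B3LYP-D3(BJ)/def2-SVP in the gas phase, in free energy (low modes after Grimme, 1 M), above the separated molecules.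

A second axis is the level of theory. Level after level on the same structures (the saddle point and the minima on both sides, from B3LYP-D3(BJ)/def2-SVP), the barrier in electronic energy above the separated molecules in the gas phase reads 24.0 kcal/mol at B3LYP-D3(BJ)/def2-SVP, 25.8 kcal/mol at M06-2X/6-31G(d), 28.6 kcal/mol at ωB97X-D/def2-SVP and 31.7 kcal/mol at ωB97M-V/def2-TZVP. With B3LYP-D3(BJ)/def2-SVP as the reference, M06-2X/6-31G(d)//B3LYP-D3(BJ)/def2-SVP gives a barrier, counted from the separated molecules, that is 1.8 kcal/mol higher, in electronic energy in the gas phase. In the same comparison, with B3LYP-D3(BJ)/def2-SVP as the reference, ωB97X-D/def2-SVP//B3LYP-D3(BJ)/def2-SVP gives a barrier, counted from the separated molecules, that is 4.6 kcal/mol higher, in electronic energy in the gas phase.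

The path ends on the product side. The step has a -18.8 kcal/mol reaction energy at B3LYP-D3(BJ)/def2-SVP in the gas phase, in electronic energy, between the minima at the two ends of the path. The calculation also reaches a -22.8 kcal/mol reaction energy at ωB97M-V/def2-TZVP//B3LYP-D3(BJ)/def2-SVP in the gas phase, in electronic energy, between the minima at the two ends of the path. It further gives a -29.5 kcal/mol reaction energy at ωB97M-V/def2-TZVP//B3LYP-D3(BJ)/def2-SVP in the gas phase, in electronic energy, between the separate, relaxed molecules of the two sides. The blind forecast of -19.0 kcal/mol for the reaction energy in electronic energy between the separate, relaxed molecules of the two sides at ωB97M-V/def2-TZVP//B3LYP-D3(BJ)/def2-SVP in the gas phase proved 10.5 kcal/mol too high.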